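Which bonds have to be made, and which broken, as you go across `[CH:9]#[N+:8][S-:1].COC(=O)[C:2]#[C:4]C(F)(F)F>>COC(=O)[c:2]1[cH:9][n:8][s:1][c:4]1C(F)(F)F`? As drawn, from left to right, this step is a 1,3-dipolar cycloaddition of a nitrile sulfide to an alkyne. Two bonds have to be made: C9-C2 and S1-C4. Which have to be broken? None outright: in this step no atom parts from another. What you do find are two triple bonds, C9-N8 and C2-C4, and each of them stands as a ring bond in the product.

Now take the molecules one at a time. What is the nitrile sulfide? It is a chain of three atoms: C9, N8 and S1. C9 is the terminal carbon; it bears one hydrogen and is joined to N8 by the triple bond. N8 carries a formal positive charge and is bonded to S1, which carries a formal negative charge at the other end of the chain.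

What is the alkyne? Its triple bond joins two carbons, and neither of them bears a hydrogen. C2 bears the methyl ester group, attached through the carbonyl carbon. C4 bears the trifluoromethyl group. You can see that the two ends of this alkyne differ, and the same is true of the chain. So which end meets which? The drawn product tells you: C9-C2 joins the hydrogen-bearing carbon to the ester-bearing carbon, and S1-C4 joins the sulfur to the carbon with the trifluoromethyl group. These two new bonds close a five-membered ring of S1, N8, C9, C2 and C4, and that ring carries no formal charge.

The geometries come from B3LYP-D3(BJ)/def2-SVP; the barriers, electronic energies in the gas phase, count from the complex of the two partners. Counted from the separated molecules this step's barrier at B3LYP-D3(BJ)/def2-SVP is 0.3 kcal/mol: the two first bind to a complex 8.2 kcal/mol below them, and it is from that complex that the climb to the saddle point starts; so the barriers here count from it. One caution: in a basis of this size each partner borrows the other's basis functions once the two are close, which lowers the complex and the transition state by a few kcal/mol against the separated molecules (basis-set superposition). +0.3 kcal/mol: by so much this step's barrier moves from B3LYP-D3(BJ)/def2-SVP, 8.5 kcal/mol, to B3LYP-D3(BJ)/def2-TZVP, 8.8 kcal/mol. The class's own record, 363 steps computed alike: a median move of +0.5 kcal/mol, eight of ten from -0.4 kcal/mol to +1.0 kcal/mol: this step lies inside that span. A small median move, +0.5 kcal/mol: what counts on a next step of this class computed alike is the allowance, 0.9 kcal/mol around the barrier at B3LYP-D3(BJ)/def2-SVP with the median added: it held in eight of ten or more of these steps. For this step the sum is 9.0 kcal/mol and the barrier at B3LYP-D3(BJ)/def2-TZVP 8.8 kcal/mol: 0.2 kcal/mol apart, within the allowance; with nothing added the two barriers lie 0.3 kcal/mol apart; this step is one of the 363 steps counted.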